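`[CH3:6][OH:1].N#Cc1cccc([C:8](C(F)(F)F)=[O:7])c1`

Notes to self, read the structures before any numbers. On the left partner, C6 carries H6 and O1, and O1 carries H1. On the right partner, C8 is a carbonyl carbon with O7 on it, flanked by a trifluoromethyl group and a ring that has a cyano group meta to C8. The step as drawn: `[CH3:6][OH:1].N#Cc1cccc([C:8](C(F)(F)F)=[O:7])c1>>[CH2:6]=[O:1].N#Cc1cccc([C@@H:8](C(F)(F)F)[OH:7])c1`.

The step drawn here, read from left to right, is an uncatalysed transfer of two hydrogens from an alcohol to a carbonyl group.

Reading the bonds off the drawing, H6-C8 and H1-O7 form, while H6-C6 and O1-H1 break. C6-O1 rises to a double bond and C8-O7 drops to a single bond.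

The forecaster reasoned that the trifluoromethyl group would make C8 a much better hydride acceptor than an ordinary aryl ketone. It thought the alcohol a weak hydride donor, since formaldehyde would be a high-energy carbonyl compound. The forecaster reasoned that making the new carbonyl would cost roughly what hydrogenating the ketone releases, and it judged the step marginally uphill because formaldehyde would be the more destabilised carbonyl. The forecaster argued that a neutral double hydrogen transfer with no acid, base or metal would be intrinsically demanding. It reasoned that the activated ketone would ease this only somewhat, and it judged that stretching a carbon-hydrogen and an oxygen-hydrogen bond in one event would stay costly.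

Time for numbers: the level is ωB97M-V/def2-TZVP//B3LYP-D3(BJ)/def2-SVP in the gas phase and the energies are given in electronic energy, unless something else is named; a barrier is counted from the separated molecules. For this saddle point the calculation finds a barrier of 29.6 kcal/mol in electronic energy above the separated molecules at ωB97M-V/def2-TZVP//B3LYP-D3(BJ)/def2-SVP in the gas phase. The blind forecast of 36.0 kcal/mol for the barrier in electronic energy above the separated molecules at ωB97M-V/def2-TZVP//B3LYP-D3(BJ)/def2-SVP in the gas phase was 6.4 kcal/mol too high.

Next question: counted from where? The two partners can start apart, or from the complex they form. That second zero gives the same saddle point a barrier of 35.5 kcal/mol in electronic energy above the complex of the two partners at ωB97M-V/def2-TZVP//B3LYP-D3(BJ)/def2-SVP in the gas phase. The gap between the zeros also exists at the geometry's own level. Counted from the complex of the two partners the barrier in electronic energy at B3LYP-D3(BJ)/def2-SVP in the gas phase is 10.7 kcal/mol higher than counted from the separated molecules. One caution: in a basis of this size each partner borrows the other's basis functions once the two are close, which lowers the complex and the transition state by a few kcal/mol against the separated molecules (basis-set superposition).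

Now the method, with the geometries kept. On the geometries optimised at B3LYP-D3(BJ)/def2-SVP, the saddle point's and those of the minima on both sides, the barrier in electronic energy above the separated molecules in the gas phase comes to 20.5 kcal/mol at B3LYP-D3(BJ)/def2-SVP, 24.6 kcal/mol at B3LYP-D3(BJ)/6-31G(d), 28.6 kcal/mol at M06-2X/6-311+G(d,p), 27.4 kcal/mol at M06-2X/6-31G(d) and 29.6 kcal/mol at ωB97M-V/def2-TZVP. Each entry can also be read as a shift from the geometry's own level. To begin with, in electronic energy in the gas phase, the change from B3LYP-D3(BJ)/def2-SVP to B3LYP-D3(BJ)/6-31G(d)//B3LYP-D3(BJ)/def2-SVP raises the barrier, counted from the separated molecules, by 4.1 kcal/mol. Next, in electronic energy in the gas phase, the change from B3LYP-D3(BJ)/def2-SVP to M06-2X/6-31G(d)//B3LYP-D3(BJ)/def2-SVP raises the barrier, counted from the separated molecules, by 6.9 kcal/mol. Third, in electronic energy in the gas phase, the change from B3LYP-D3(BJ)/def2-SVP to M06-2X/6-311+G(d,p)//B3LYP-D3(BJ)/def2-SVP raises the barrier, counted from the separated molecules, by 8.1 kcal/mol.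

Continuum solvent comes last, with two solvents and two models each. Going from the gas phase to a conductor-like polarizable continuum model of acetonitrile at B3LYP-D3(BJ)/def2-SVP, in electronic energy, raises the barrier, counted from the separated molecules, by 2.2 kcal/mol. By the other model, going from the gas phase to the SMD (solvation model based on density) continuum model of acetonitrile at B3LYP-D3(BJ)/def2-SVP, in electronic energy, raises the barrier, counted from the separated molecules, by 1.3 kcal/mol. In the second solvent, going from the gas phase to a conductor-like polarizable continuum model of toluene at B3LYP-D3(BJ)/def2-SVP, in electronic energy, raises the barrier, counted from the separated molecules, by 1.3 kcal/mol. By its other model, going from the gas phase to the SMD (solvation model based on density) continuum model of toluene at B3LYP-D3(BJ)/def2-SVP, in electronic energy, moves the barrier, counted from the separated molecules, by 0.9 kcal/mol, which counts as about the same.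

Finally, where the step leads. The two sides show a 0.1 kcal/mol reaction energy in electronic energy between the separate, relaxed molecules of the two sides at ωB97M-V/def2-TZVP//B3LYP-D3(BJ)/def2-SVP in the gas phase. The blind forecast of 1.0 kcal/mol for the reaction energy in electronic energy between the separate, relaxed molecules of the two sides at ωB97M-V/def2-TZVP//B3LYP-D3(BJ)/def2-SVP in the gas phase was 0.9 kcal/mol too high, which counts as a hit. The path shows a -1.4 kcal/mol reaction energy in electronic energy between the minima at the two ends of the path at ωB97M-V/def2-TZVP//B3LYP-D3(BJ)/def2-SVP in the gas phase. The same path shows a 1.3 kcal/mol reaction energy in electronic energy between the minima at the two ends of the path at B3LYP-D3(BJ)/def2-SVP in the gas phase.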